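Notes on the diazo pair. Both reactions start from the same diazo partner, `C[C:7](C)=[N+:9]=[N-:6]`: C7 carries two methyl groups, N9 sits next to it, and N6 is the terminal nitrogen. The alkene partner is `C/[CH:5]=[CH:2]/SC` in the methylthio member and `C/[CH:5]=[CH:2]/C` in the methyl member. C5 carries a methyl group in both. C2 carries the group that varies, so the change sits directly on an atom that gains a bond. Two bonds form, C7-C5 and N6-C2, and a five-membered ring closes: `C[C:7](C)=[N+:9]=[N-:6].CS/[CH:2]=[CH:5]/C>>CS[C@@H:2]1[N:6]=[N:9][C:7](C)(C)[C@H:5]1C`.

From the structures alone, one would expect the diazo partner to act as the nucleophile and push electron density into the alkene. The forecaster mistakenly reasoned that partial positive charge would then build on C2 while N6 was still on its way, though such a push builds negative charge there. From that mistaken premise, it reasoned that the sulfur lone pair should take up the positive charge better than a methyl group could. The forecaster assumed that N6, a small atom, would leave room for the larger group on C2. The forecaster concluded that the methylthio member would have the lower barrier and guessed a size for the gap.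

What follows is electronic energy at ωB97M-V/def2-TZVP on geometries from B3LYP-D3(BJ)/def2-SVP in the gas phase wherever nothing else is named, with each barrier counted from the separated molecules. The blind forecast that the methylthio member would have the lower barrier holds: the barrier in electronic energy above the separated molecules at ωB97M-V/def2-TZVP//B3LYP-D3(BJ)/def2-SVP in the gas phase for the methyl member, 15.3 kcal/mol, is higher than that for the methylthio member, 13.1 kcal/mol. As for the margin, the blind forecast of 2.0 kcal/mol for the gap by which the methylthio member would lie below the other, both barriers taken in electronic energy above the separated molecules at ωB97M-V/def2-TZVP//B3LYP-D3(BJ)/def2-SVP in the gas phase, came out 0.2 kcal/mol too small, which counts as a hit. For the swap on C2 alone, the barrier in electronic energy above the separated molecules at ωB97M-V/def2-TZVP//B3LYP-D3(BJ)/def2-SVP in the gas phase of the methylthio member lies 2.2 kcal/mol below that of the methyl member.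

What do the two transition states look like? The charges are IAO charges and the bond orders are of Wiberg's kind, in the IAO basis, at B3LYP-D3(BJ)/def2-SVP. In both members the reacting atoms form a ring of five atoms. The group sits on C2. The bond to ask about next is N6-C2. N6-C2 at the transition state of the methylthio member, 2.32 Å, is longer than that bond at the transition state of the methyl member, 2.25 Å. Now the other new bond, at C5, the carbon with a methyl group in both members. Here, C7-C5 at the transition state of the methyl member, 2.30 Å, is longer than that bond at the transition state of the methylthio member, 2.24 Å. Taking the methyl member by itself, at the transition state of the methyl member, C7-C5 and N6-C2 are about equally far along.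

Back on the atom that carries the change, the charge on C2 at the transition state of the methyl member, -0.14 e, is more positive than that at the transition state of the methylthio member, -0.28 e. Both charges are negative, so they do not bear out the forecaster's guess of partial positive charge on C2. Around the rest of the ring, the two members are about the same in the charge on C7, the charge on N6 and the charge on C5, all at the transition state. As for the place on the path, the transition state is early in both members.

The step ends in `CS[C@@H]1N=NC(C)(C)[C@H]1C` for the methylthio member and `C[C@@H]1[C@@H](C)N=NC1(C)C` for the methyl member. The reaction energy in electronic energy between the separate, relaxed molecules of the two sides at ωB97M-V/def2-TZVP//B3LYP-D3(BJ)/def2-SVP in the gas phase for the methyl member, -42.9 kcal/mol, and that for the methylthio member, -42.3 kcal/mol, are about the same.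

Does the C7-C5 distance at the transition state go along with the barrier here? In this pair the lower barrier in electronic energy above the separated molecules at ωB97M-V/def2-TZVP//B3LYP-D3(BJ)/def2-SVP in the gas phase goes with the shorter C7-C5 distance at the transition state.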